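The forecaster saw the structures, the bonds that were to change, the level, the medium and what was asked. It saw no number of the calculation, so every barrier and every distance had to be reasoned toward from the drawings alone.

The reaction as drawn is `C/[N+:8]([CH2-:6])=[CH:4]/C.CO[C:5]#[C:9]C>>CO[C:5]1=[C:9](C)[CH2:6][N:8](C)[C@H:4]1C`.

As drawn, from left to right, this step is a 1,3-dipolar cycloaddition of an azomethine ylide to an alkyne.

Partner A is `[CH2-:6]/[N+:8](C)=[CH:4]\C`, which bears C4, C6 and N8, and partner B is `C[C:9]#[C:5]OC`, which bears C5 and C9.

The drawing itself settles a good deal. In partner A, N8 carries the formal positive charge and a methyl group. It is joined by a double bond to C4, which bears a methyl group of its own, and by a single bond to C6, a methylene end with the formal negative charge. In partner B a triple bond joins C5, which bears the methoxy group, to C9, which bears a methyl group. Two bonds form, C4-C5 and C6-C9. The product is a five-membered ring made of C4, C5, C9, C6 and N8. In that ring C4-N8 drops to a single bond, and C5-C9 is drawn as a double bond. The drawing gives no height for the barrier and no distance at the saddle point.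

For these the forecaster had to argue from the electrons. The forecaster pictured partner A as an electron-rich dipole with a high-lying occupied orbital. It reasoned that the methoxy group would push electron density into the triple bond of partner B as well. The forecaster judged this pairing electronically mismatched, so it expected a barrier noticeably above that of an electron-poor alkyne. It argued that two new sigma bonds would replace weaker pi bonds and that the step should be strongly exothermic. From this the forecaster concluded that the transition state should be early, with both forming bonds still long. The forecaster thought that the methoxy group would make C5 the more electrophilic carbon and C9 the more nucleophilic one. C4-C5 was expected to be somewhat the shorter of the two forming bonds, with both lengths well above that of a single bond.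

How high, then, is the climb? For the energies that come next, unless the sentence names something else, read every energy as enthalpy at ωB97M-V/def2-TZVP on geometries from B3LYP-D3(BJ)/def2-SVP in the gas phase and every barrier as measured from the separated molecules. The path has a single stage. Level after level on the same structures (the saddle point and the minima on both sides, from B3LYP-D3(BJ)/def2-SVP), the barrier in enthalpy above the separated molecules in the gas phase reads 4.5 kcal/mol at B3LYP-D3(BJ)/def2-TZVP, 4.6 kcal/mol at M06-2X/def2-TZVP, 6.2 kcal/mol at ωB97X-D/def2-TZVP and 4.0 kcal/mol at ωB97M-V/def2-TZVP. The blind forecast of 14.0 kcal/mol for the barrier in enthalpy above the separated molecules at ωB97M-V/def2-TZVP//B3LYP-D3(BJ)/def2-SVP in the gas phase was 10.0 kcal/mol too high.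

What lies between the two ends of the step? The calculation has a reaction energy that comes to -88.3 kcal/mol between the separate, relaxed molecules of the two sides, in enthalpy at ωB97M-V/def2-TZVP//B3LYP-D3(BJ)/def2-SVP in the gas phase.

The saddle point can also be taken apart into its two partners. On distortion, the electronic distortion energy of partner B at B3LYP-D3(BJ)/def2-SVP in the gas phase, 8.7 kcal/mol, is larger than that of partner A, 5.6 kcal/mol. Set beside these costs stands an electronic interaction energy of -13.6 kcal/mol between the two distorted partners at the transition state at B3LYP-D3(BJ)/def2-SVP in the gas phase.

Next come the electrons. For all that follows on charge and bonding, charges are IAO charges and bond orders are Wiberg bond orders in the IAO basis, at B3LYP-D3(BJ)/def2-SVP. On the flow of charge, partner A has given up 0.16 e of charge at the transition state, and partner B has taken up 0.16 e of charge at the transition state. As for the frontier orbitals, the gap from the HOMO of partner B to the LUMO of partner A at B3LYP-D3(BJ)/def2-SVP, 6.3 eV, is larger than the gap from the HOMO of partner A to the LUMO of partner B at B3LYP-D3(BJ)/def2-SVP, 5.6 eV.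

How far apart are the atoms that must bond? The optimised saddle point has C4-C5 at 2.37 Å at the transition state, against C4-C5 at 1.51 Å at the product end of the path. The blind forecast of 2.30 Å for C4-C5 at the transition state was 0.07 Å too short, which counts as a hit.

The other forming bond stands at C6-C9 at 2.71 Å, against C6-C9 at 1.51 Å at the product end of the path. The blind forecast of 2.42 Å for C6-C9 at the transition state was 0.29 Å too short.

The remaining question is how far the bonding has come at the saddle point. In the forming ring, the bond order of C4-C5 at the transition state, 0.20, and that of C6-C9, 0.17, are about the same. Among the bonds present from the start, the calculation finds a bond order of 1.32 for C4-N8 at the transition state, a bond order of 1.35 for C6-N8 and a bond order of 2.50 for C5-C9. C4-C5 has made 21% of its change in bond order, and C6-C9 has made 17% of its change in bond order. The two forming bonds have made 19% of their change in bond order on average, with a synchronicity of 0.89 at the transition state. The blind forecast that the transition state would be early holds: the transition state is early.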